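Which groups sit on or next to the reacting atoms of `C/[N:1]=[CH:2]/[C:3](C(F)F)=[CH:9]\[O:5][SiH:7](C)C>>C[N:1](/[CH:2]=[C:3](/C(F)F)[CH:9]=[O:5])[SiH:7](C)C`? Si7 bears one hydrogen and two methyl groups, and it is bonded to O5. N1 bears a methyl group and is joined to C2 by a double bond. C2 and C9 each carry one hydrogen, and C3 carries the difluoromethyl group.

How are the two ends linked? The chain runs from O5 through C9, C3 and C2 to N1, with double bonds at C3-C9 and N1-C2.

As drawn, from left to right, this step is a 1,5-shift of a silyl group from oxygen to nitrogen.

Which bonds change along that chain? N1-Si7 forms and O5-Si7 breaks. C9-O5 rises to a double bond and C3-C9 drops to a single bond. C2-C3 rises to a double bond and N1-C2 drops to a single bond.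

What is new in the product `C[N:1](/[CH:2]=[C:3](\[CH:9]=[O:5])C(F)F)[SiH:7](C)C`? N1 now bears the silyl group, and O5 is the oxygen of a formyl group on C3.

On geometries from B3LYP-D3(BJ)/def2-SVP throughout: electronic energies in the gas phase, with barriers from the reactant at its lowest located minimum. This step's barrier reads 4.9 kcal/mol at B3LYP/def2-SVP and 3.9 kcal/mol at B3LYP-D3(BJ)/def2-SVP, a move by -1.0 kcal/mol. That move has a median of -1.5 kcal/mol in its class (64 steps computed alike) and runs from -4.2 kcal/mol to -0.7 kcal/mol in eight of ten: this step lies inside that span. The class moves by -1.5 kcal/mol in the median, by less than its allowance; on a single step the median may help or not; what carries over to a next step computed alike is the barrier at B3LYP/def2-SVP plus the class's median, with an allowance of 2.7 kcal/mol, as an estimate of the barrier at B3LYP-D3(BJ)/def2-SVP: it held in eight of ten or more of these steps. With nothing added this step's barriers at B3LYP/def2-SVP and at B3LYP-D3(BJ)/def2-SVP lie 1.0 kcal/mol apart; the sum with the median, 3.4 kcal/mol, is 0.5 kcal/mol off, within the allowance. This step is itself among the 64 steps counted.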